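`CC(=O)[CH:6]=[N+:9]=[N-:3].COC(=O)C[C:4](C)=[CH2:5]`

Notes for later. C6 carries an acetyl group and one hydrogen, and it is bonded to N9, which is bonded to the terminal N3. On the other partner, C5 is a bare methylene end. C4 carries a methyl group and a side chain with the ester group one carbon away. The step as drawn: `CC(=O)[CH:6]=[N+:9]=[N-:3].COC(=O)C[C:4](C)=[CH2:5]>>COC(=O)C[C@:4]1(C)[N:3]=[N:9][C@H:6](C(C)=O)[CH2:5]1`.

The step drawn here, read from left to right, is a 1,3-dipolar cycloaddition of a diazo compound to an alkene.

C6-C5 and N3-C4 form, C5-C4 drops to a single bond, and C6-N9 drops to a single bond. A five-membered ring closes with N3 and N9 inside it, and C4 becomes a quaternary centre.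

The forecaster reasoned that the acetyl group would make the diazo carbon a poorer nucleophile. The forecaster thought the alkene would be poorly activated too, with its ester one carbon removed. The forecaster expected a mediocre match of orbitals and a barrier on the high side. It expected the quaternary centre at C4 to add further cost at the transition state. The forecaster reasoned that turning one carbon-carbon pi bond and one carbon-nitrogen pi bond into two sigma bonds would be strongly downhill. It expected the new ring, the lost conjugation of the acetyl group and the quaternary carbon to take some of that back.

Now the numbers: the level is ωB97M-V/def2-TZVP//B3LYP-D3(BJ)/def2-SVP in the gas phase, the energies are given in electronic energy and a barrier is counted from the separated molecules, unless something else is named. The calculation puts the saddle point at a barrier of 19.4 kcal/mol at ωB97M-V/def2-TZVP//B3LYP-D3(BJ)/def2-SVP in the gas phase, in electronic energy, above the separated molecules. The blind forecast of 23.0 kcal/mol for the barrier in electronic energy above the separated molecules at ωB97M-V/def2-TZVP//B3LYP-D3(BJ)/def2-SVP in the gas phase lies 3.6 kcal/mol over the calculated value.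

Zero-point energy is the vibrational energy that a molecule keeps even at absolute zero. With that term included, the saddle point stands at a barrier of 20.8 kcal/mol at ωB97M-V/def2-TZVP//B3LYP-D3(BJ)/def2-SVP in the gas phase, in electronic energy with zero-point energy, above the separated molecules. Enthalpy comes next, with a barrier of 20.1 kcal/mol at ωB97M-V/def2-TZVP//B3LYP-D3(BJ)/def2-SVP in the gas phase, in enthalpy, above the separated molecules. Free energy then gives a barrier of 35.0 kcal/mol at ωB97M-V/def2-TZVP//B3LYP-D3(BJ)/def2-SVP in the gas phase, in free energy (harmonic, 1 atm), above the separated molecules. The Grimme treatment of the low modes gives a barrier of 35.2 kcal/mol at ωB97M-V/def2-TZVP//B3LYP-D3(BJ)/def2-SVP in the gas phase, in free energy (low modes after Grimme, 1 atm), above the separated molecules. Changing the standard state of the harmonic value gives a barrier of 33.1 kcal/mol at ωB97M-V/def2-TZVP//B3LYP-D3(BJ)/def2-SVP in the gas phase, in free energy (harmonic, 1 M), above the separated molecules. The same change with the Grimme treatment gives a barrier of 33.3 kcal/mol at ωB97M-V/def2-TZVP//B3LYP-D3(BJ)/def2-SVP in the gas phase, in free energy (low modes after Grimme, 1 M), above the separated molecules.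

Everything so far starts at the separated molecules. The other starting point is the minimum at the reactant end of the path, and there the calculation has a barrier of 24.4 kcal/mol at ωB97M-V/def2-TZVP//B3LYP-D3(BJ)/def2-SVP in the gas phase, in electronic energy, above the complex of the two partners. For free energy, the entry from this minimum is a barrier of 26.7 kcal/mol at ωB97M-V/def2-TZVP//B3LYP-D3(BJ)/def2-SVP in the gas phase, in free energy (low modes after Grimme, 1 M), above the complex of the two partners. Counted from the complex of the two partners the barrier in electronic energy at B3LYP-D3(BJ)/def2-SVP in the gas phase is 7.5 kcal/mol higher than counted from the separated molecules. One caution: in a basis of this size each partner borrows the other's basis functions once the two are close, which lowers the complex and the transition state by a few kcal/mol against the separated molecules (basis-set superposition).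

Now to where the step leads. The step yields a -35.2 kcal/mol reaction energy at ωB97M-V/def2-TZVP//B3LYP-D3(BJ)/def2-SVP in the gas phase, in electronic energy, between the separate, relaxed molecules of the two sides. The blind forecast of -30.0 kcal/mol for the reaction energy in electronic energy between the separate, relaxed molecules of the two sides at ωB97M-V/def2-TZVP//B3LYP-D3(BJ)/def2-SVP in the gas phase lies 5.2 kcal/mol over the calculated value. The path has a -26.6 kcal/mol reaction energy at ωB97M-V/def2-TZVP//B3LYP-D3(BJ)/def2-SVP in the gas phase, in electronic energy, between the minima at the two ends of the path. It also has a -19.7 kcal/mol reaction energy at B3LYP-D3(BJ)/def2-SVP in the gas phase, in electronic energy, between the minima at the two ends of the path.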